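`CC(=O)[N-:7][N+:2](C)=[CH2:1].C/[CH:9]=[CH:8]\C=O>>CC(=O)[N:7]1[N:2](C)[CH2:1][C@@H:9](C)[C@H:8]1C=O`

`CC(=O)[N-:7][N+:2](C)=[CH2:1].C/[CH:9]=[CH:8]\[N+](=O)[O-]>>CC(=O)[N:7]1[N:2](C)[CH2:1][C@H:9](C)[C@@H:8]1[N+](=O)[O-]`

Read from left to right, both reactions drawn here are of one class: each is a 1,3-dipolar cycloaddition of an azomethine imine to an alkene.

The single change between the two structures is the group on C8 of the alkene: a formyl group in the formyl member, a nitro group in the nitro member. The rest of the two drawings is identical, except that the products are drawn with mirror-image arrangements at C8 and C9; the hand is arbitrary, as each reaction gives both enantiomers. The dipole is one molecule in both reactions: C1 is a methylene end joined by a double bond to N2, N2 carries a methyl group and a formal positive charge, and N7 carries a formal negative charge and an acetyl group. In the alkene partner, C9 and C8 share the double bond, and C9 carries a methyl group. In both members, C1-C9 forms and N7-C8 forms, while C1-N2 drops to a single bond and C9-C8 drops to a single bond. No bond breaks in the drawing. The varied group therefore sits directly on an atom that gains a bond. Each product is a saturated five-membered ring of N7, N2, C1, C9 and C8, a pyrazolidine, in which the formal charges on N2 and N7 are gone. Its ring keeps the acetyl group on N7, the methyl groups on N2 and C9, and the formyl or nitro group on C8.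

At 1.0 kcal/mol or less a gap counts as too close to call; the energies in both media rest on the geometries optimised in the gas phase; a barrier means, for both members, the height above the separated molecules; all barriers here are electronic energies from one level, B3LYP-D3(BJ)/def2-SVP. Each member's transition state is the exo one; the endo paths are not compared here.

The formyl member comes to a barrier of 4.2 kcal/mol in the gas phase, the nitro member to one of 2.5 kcal/mol; between the two lies a gap of 1.7 kcal/mol, the nitro member being the lower.

For the formyl member the barrier in a conductor-like polarizable continuum model of toluene is 5.1 kcal/mol, for the nitro member it is 3.7 kcal/mol; the gap is 1.4 kcal/mol, and the lower barrier is the nitro member's.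

The barriers move by +0.9 kcal/mol for the formyl member and by +1.2 kcal/mol for the nitro member between the gas phase and the conductor-like model of toluene: the gap (the nitro member's barrier less the formyl member's) goes from -1.7 kcal/mol to -1.4 kcal/mol and so moves by 0.3 kcal/mol.

Across 105 counted pairs of 134 reactions in this class, a single barrier moves by a median of 2.2 kcal/mol, the gap of a pair by a median of 0.4 kcal/mol, signs left aside; eight of ten gaps stay within 0.7 kcal/mol; taken over the 79 pairs whose gap is called in the gas phase: the same order in the conductor-like model of toluene in 76, the other order in none, too close to call in 3; the class's count takes in this pair too.

Where a further pair of the class comes in, the gap in the gas phase stands for the gap in the conductor-like model of toluene, give or take 0.7 kcal/mol in eight cases of ten; a single barrier is another matter: its median move, 2.2 kcal/mol, is at least twice the gap's, 0.4 kcal/mol; what is counted is what the change of medium does to a pair's gap, not the error of the continuum model.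

With 0.3 kcal/mol, the move of this pair's gap lies within the allowance of 0.7 kcal/mol; and the order stands: the lower barrier is the nitro member's in the gas phase and in the conductor-like model of toluene.

How often such an estimate holds was counted on some computed cases of the class; for further cases it may hold less often.

With the geometries unchanged, a better level, ωB97M-V/def2-TZVP, gives gas-phase barriers of 10.6 kcal/mol for the formyl member and 10.2 kcal/mol for the nitro member. By those values the two barriers are too close to rank. In toluene, by the same solvent shifts as above, they become 11.5 kcal/mol for the formyl member and 11.4 kcal/mol for the nitro member, so there the two barriers are too close to rank.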